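Which bonds change in this step, and how far does its computed barrier shift?

Begin with the groups at the reacting atoms, as drawn in `O=[S@@:3](c1ncco1)[O:9][CH2:7][CH:6]=[CH2:1]>>O=[S@:3](c1ncco1)([CH2:1][CH:6]=[CH2:7])=[O:9]`. The step drawn here, read from left to right, is a [2,3] rearrangement of an allyl sulfinate to an allyl sulfone. In the reactant, S3 carries three partners: an oxo oxygen, O9, and the ring carbon of an oxazole, which lies between the ring nitrogen and the ring oxygen. O9 links S3 to the allyl chain at C7, a methylene carbon; C6, with one hydrogen, stands next to C7, and C1 is the terminal methylene carbon, joined to C6 by the double bond. Between S3 and the terminal carbon C1, the new bond C1-S3 forms, and C7-O9 breaks. In the product, S3 carries two oxo oxygens, one of them O9. C1-C6 drops to a single bond, while C6-C7 and O9-S3 each rise to a double bond. At the saddle point the reacting atoms form a ring of five atoms.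

No structure was relaxed in a solvent model: each such model acts on the gas-phase geometries as they are; the level is B3LYP-D3(BJ)/def2-SVP throughout, and the kind of energy is electronic; barriers are heights above the reactant at its lowest located minimum. For this step a barrier of 38.2 kcal/mol in the gas phase stands beside one of 36.3 kcal/mol in a conductor-like polarizable continuum model of toluene: the change of medium shifts the barrier by -1.9 kcal/mol. Across the 96 steps counted in this class, the median of the shifts is -1.7 kcal/mol, and -2.4 kcal/mol to -1.4 kcal/mol is the span of eight in ten; this step is one of the counted; it lies within that span. If a further step of this class is in question, the barrier in the conductor-like model of toluene is estimated as the one in the gas phase less 1.7 kcal/mol; the margin on that is 0.7 kcal/mol, the farthest that the span runs from its median; no error of a continuum model is in that margin, only the spread of the shift. On the present step 38.2 kcal/mol less 1.7 kcal/mol comes out at 36.5 kcal/mol, beside 36.3 kcal/mol computed in the conductor-like model of toluene, and that leaves 0.2 kcal/mol, inside the margin; with nothing taken off the gap would be 1.9 kcal/mol.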